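Student: How high is the barrier for `CCC[C:8]1=[C:2](C(C)(C)C)[O:10][C:6](=[O:3])[C:4]1=[O:7]>>CCC[C:8]([C:2](C(C)(C)C)=[O:10])=[C:4]=[O:7].[C-:6]#[O+:3]`, and what does its transition state look like?

Tutor: The forecaster pictured the ring unzipping on first sight of these structures. The step drawn here, read from left to right, is a loss of carbon monoxide from a furan-2,3-dione to an alpha-oxoketene.

Let us read the drawing slowly, as anyone could with only a pencil in hand. The five-membered ring on the left holds C8, C2, O10, C6 and C4, joined in that order and closed by the bond from C4 back to C8. C8 carries the propyl group and C2 carries the tert-butyl group, and these two carbons share the ring double bond. C6 bears O3 as a carbonyl oxygen, and C4 bears O7 in the same way. On the right stand two molecules. C6 has left with O3 as carbon monoxide, so O10-C6 and C6-C4 break, and C6-O3 rises to a triple bond. In the open chain, O10-C2 rises to a double bond, and O10 is now the ketone oxygen beside the tert-butyl group. C4-C8 rises to a double bond, which gives the ketene, and C8-C2 drops to a single bond.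

Now the forecaster's reasoning, starting with the height of the barrier. The forecaster reasoned that the propyl and tert-butyl groups would help by stabilizing the system taking shape. It reasoned that the ring would lose carbon monoxide readily, and it guessed a single figure for the barrier. The geometry came next. The forecaster argued that C6-C4 would be weak and easily lengthened between its two carbonyl carbons. The forecaster expected O10-C6 to remain partly bonded at the transition state. It guessed a separate length for each of these two bonds. The forecaster judged that the transition state would be central overall.

With those expectations on the table, we can turn to the energies. The level is ωB97M-V/def2-TZVP//B3LYP-D3(BJ)/def2-SVP in the gas phase and the energies are given in electronic energy, unless something else is named; a barrier is counted from the reactant at its lowest located minimum. For the climb, the calculation gives a barrier in electronic energy above the reactant at its lowest located minimum at ωB97M-V/def2-TZVP//B3LYP-D3(BJ)/def2-SVP in the gas phase that comes to 35.0 kcal/mol. The blind forecast of 33.0 kcal/mol for the barrier in electronic energy above the reactant at its lowest located minimum at ωB97M-V/def2-TZVP//B3LYP-D3(BJ)/def2-SVP in the gas phase was 2.0 kcal/mol too low, which counts as a hit. For the step from end to end, the computed figure is a 16.3 kcal/mol reaction energy in electronic energy between the separate, relaxed molecules of the two sides at ωB97M-V/def2-TZVP//B3LYP-D3(BJ)/def2-SVP in the gas phase.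

Next, take the two ring bonds one at a time, each with its own distance. The optimised structures show an O10-C6 distance of 1.38 Å at the reactant end of the path and then an O10-C6 distance of 2.13 Å at the transition state. The forecast of 1.80 Å for O10-C6 was 0.33 Å too short. The other ring bond at C6 has a C6-C4 distance of 1.55 Å at the reactant end of the path and then a C6-C4 distance of 2.19 Å at the transition state. The forecast of 2.10 Å for C6-C4 was 0.09 Å too short, which counts as a hit.

Distances are one measure, and electrons give us another, so let us look at the rest of the molecule. Charges are IAO charges and bond orders are Wiberg bond orders in the IAO basis, at B3LYP-D3(BJ)/def2-SVP. The forming chain has O10-C2 with a bond order of 1.63 at the transition state, C4-C8 with a bond order of 1.46 and C8-C2 with a bond order of 1.17. The two carbonyl groups have C6-O3 with a bond order of 2.41 and C4-O7 with a bond order of 1.98.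

Charges come next, each atom taken at two points of the path. The departing carbon carries a charge of 0.47 e on C6 at the reactant end of the path and then a charge of 0.24 e on C6 at the transition state. Its ring neighbour O10 carries a charge of -0.32 e on O10 at the reactant end of the path and then a charge of -0.42 e on O10 at the transition state. On the other side of it, C4 carries a charge of 0.29 e on C4 at the reactant end of the path and then a charge of 0.43 e on C4 at the transition state.

That leaves the two bonds you would watch most closely on the drawing. Along the path the bonds change in one stage. The saddle point has O10-C6 with a bond order of 0.21 at the transition state and C6-C4 with a bond order of 0.28. O10-C6 has covered 80% of the way to its product bond order, and C6-C4 has covered 69% of the way to its product bond order. The two breaking bonds have made 74% of their change in bond order on average. The blind forecast that the transition state would be central does not hold: the transition state is late.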